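`COC[N:1]=[N+:3]=[N-:2].Fc1ccccc1[C:4]#[CH:5]>>COC[n:1]1[n:3][n:2][c:4](-c2ccccc2F)[cH:5]1`
`C[N:1]=[N+:3]=[N-:2].Fc1ccccc1[C:4]#[CH:5]>>C[n:1]1[n:3][n:2][c:4](-c2ccccc2F)[cH:5]1`
Read from left to right, both reactions drawn here are of one class: each is a 1,3-dipolar cycloaddition of an azide to an alkyne.

One thing separates the two drawings: the group on N1 of the azide. The methoxymethyl member carries a methoxymethyl group there, and the methyl member carries a methyl group. In the methoxymethyl member a methylene carbon is bonded to N1, and that carbon holds an oxygen, which in turn holds a methyl group. In the methyl member the methyl carbon is bonded straight to N1. Everything else is shared. Each azide has a chain of three nitrogens, N1, N3 and N2, with N3 in the middle bearing the formal plus charge and N2 at the end bearing the formal minus charge. The partner in both reactions is the same terminal alkyne, on a benzene ring that has a fluorine on the carbon next to the one carrying the alkyne. C4 is the alkyne carbon attached to that ring, and C5 is the alkyne carbon with the hydrogen. Two bonds form, N1-C5 and N2-C4, and no bond breaks as drawn. The varied group sits directly on N1, an atom that gains one of these new bonds. Each product is a triazole, a ring of five atoms running N1, N3, N2, C4, C5. N1 keeps its group, C4 carries the fluorinated benzene ring, and C5 keeps its hydrogen.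

The two barriers have the same kind of zero: the separated molecules; the barriers are given in electronic energy, in the gas phase; a gap is called only where it is larger than 1.0 kcal/mol; the geometries come from B3LYP-D3(BJ)/def2-SVP for both levels. At B3LYP-D3(BJ)/def2-SVP the calculation gives 13.8 kcal/mol for the methoxymethyl member and 14.9 kcal/mol for the methyl member; between the two lies a gap of 1.1 kcal/mol, the methoxymethyl member being the lower. The methoxymethyl member's barrier stands at 18.3 kcal/mol and the methyl member's at 18.5 kcal/mol at B3LYP-D3(BJ)/def2-TZVP: 0.2 kcal/mol apart, and so too close to call. With the change of level the methoxymethyl member's barrier moves by +4.5 kcal/mol and the methyl member's by +3.6 kcal/mol; the methyl member's barrier less the methoxymethyl member's makes a gap of +1.1 kcal/mol before the change and of +0.2 kcal/mol after, a move of 0.9 kcal/mol. Taking the counted pairs of the class together, 420 pairs of 327 reactions, the sizes of the moves have these medians: 3.9 kcal/mol for a barrier, 0.3 kcal/mol for a gap; for eight of ten gaps the move is 0.7 kcal/mol or less; where the gap is called at B3LYP-D3(BJ)/def2-SVP, in 226 pairs, the order holds at B3LYP-D3(BJ)/def2-TZVP in 183, turns in 1 and is too close to call in 42; the count takes in this pair too. Turning to a further pair of the class, the gap at B3LYP-D3(BJ)/def2-SVP stands for the gap at B3LYP-D3(BJ)/def2-TZVP, give or take 0.7 kcal/mol in eight cases of ten; a single barrier is another matter: its median move, 3.9 kcal/mol, is at least twice the gap's, 0.3 kcal/mol; how true either level is lies outside these numbers. Worked on this pair: a move of 0.9 kcal/mol, beyond the allowance of 0.7 kcal/mol; the methoxymethyl member has the lower barrier at B3LYP-D3(BJ)/def2-SVP; at B3LYP-D3(BJ)/def2-TZVP the two are too close to call.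

How often such an estimate holds was counted on some computed cases of the class; for further cases it may hold less often.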